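Two bonds have to be made in `C1C[N+:3]([O-:2])=[CH:1]C1.c1cc(C[C:8]#[CH:9])co1>>c1cc(C[C:8]2=[CH:9][O:2][N:3]3CCC[C@@H:1]32)co1`: C1-C8 and O2-C9. No bond has to be broken outright. C1-N3, double in the left-hand ring, drops to a single bond, and C8-C9, triple in the partner, drops to a double bond.

The structures show where each of these atoms stands. In `[O-:2][N+:3]1=[CH:1]CCC1`, a five-membered ring holds N3 and C1 side by side, with three methylene groups closing the ring. N3 carries the formal positive charge and O2, bound to it, the formal negative charge. C1 bears one hydrogen. In `[CH:9]#[C:8]Cc1ccoc1`, C9 is the terminal carbon of the triple bond and bears one hydrogen, while C8 is tied through a methylene group to the furan ring. The new bonds therefore join C1 to the substituted alkyne carbon, C8, and O2 to the terminal one, C9. The drawn product `[CH:9]1=[C:8](Cc2ccoc2)[C@H:1]2CCC[N:3]2[O:2]1` holds two fused five-membered rings, and the furan ring stays as it was. In that product, C1 carries a hydrogen and has become a stereocentre.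

The step drawn here, read from left to right, is a 1,3-dipolar cycloaddition of a nitrone to an alkyne.

The drawing leaves open the course between these structures. For the bonds, by bond order is meant the Wiberg bond order in the IAO basis. For the energies, what follows is electronic energy at B3LYP-D3(BJ)/def2-SVP in the gas phase, with each barrier counted from the complex of the two partners, wherever nothing else is named. Along the path, the pairs to watch are C1 with C8 and O2 with C9. In the calculation, once 1% of the stretch of the path in which the bonds change lies behind, the electronic energy at B3LYP-D3(BJ)/def2-SVP in the gas phase has come to 6.6 kcal/mol above the complex of the two partners; C1-C8 measures 2.70 Å (bond order 0.05), O2-C9 measures 2.45 Å (0.07).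

Where does the transition state lie? The transition state comes at 42% of the stretch of the path in which the bonds change. The saddle point carries a barrier of 17.0 kcal/mol above the complex of the two partners, in electronic energy at B3LYP-D3(BJ)/def2-SVP in the gas phase. Beside it stands a barrier of 19.9 kcal/mol above the complex of the two partners, in electronic energy at ωB97M-V/def2-TZVP//B3LYP-D3(BJ)/def2-SVP in the gas phase.

How far have the two forming bonds come at that saddle point? The two forming bonds have made 33% of their change in bond order at the transition state, on average: by that measure (under 40% early, over 60% late) it is early; where it lies on the way, in per cent of the stretch, is another measure. Which of C1-C8 and O2-C9 has come further there? At the transition state, C1-C8 and O2-C9 are about equally far along.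

Do these two bonds change one after the other, or together? Along the path C1-C8 and O2-C9 change together. Taken bond by bond, C1-C8 reaches half of its change at 53% of the stretch of the path in which the bonds change, and O2-C9 reaches half of its change at 56% of that stretch. The path runs in one stage.

The atoms to look at once more are C1, C8, O2 and C9. Further along, once 97% of the stretch of the path in which the bonds change lies behind, the electronic energy at B3LYP-D3(BJ)/def2-SVP in the gas phase has come to 29.2 kcal/mol below the complex of the two partners; C1-C8 measures 1.61 Å (bond order 0.94), O2-C9 measures 1.46 Å (0.99).

The path goes on beyond the point at 97% of that stretch: the energy there is still 9.5 kcal/mol above the minimum at the product end of the path. The calculation gives a reaction energy that comes to -38.7 kcal/mol between the minima at the two ends of the path, in electronic energy at B3LYP-D3(BJ)/def2-SVP in the gas phase.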